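A: Take the step `N#CC[C:9](/[CH:8]=[CH:1]/CCCC[CH:4]=[CH2:7])=[CH2:6]>>N#CC[C:9]1=[CH:8][C@@H:1]2CCCC[C@@H:4]2[CH2:7][CH2:6]1`. Two bonds form, C1-C4 and C6-C7. C1-C8, C9-C6 and C4-C7 each drop to a single bond, and C8-C9 rises to a double bond.

B: Which class of step is that?

A: The step drawn here, read from left to right, is an intramolecular Diels-Alder reaction.

B: And what does the product hold?

A: Two fused six-membered rings, with C1 and C4 as the fusion atoms.

B: At which level was the geometry found?

A: The saddle point and the minima on both sides were optimised at B3LYP-D3(BJ)/def2-SVP, in gas phase. Every other level is a single point on those geometries. At the saddle point the ring fusion is cis.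

B: How high does the saddle point stand, and what is the energy of the step?

A: Energies are given in electronic energy at B3LYP-D3(BJ)/def2-SVP in the gas phase and a barrier is counted from the reactant at its lowest located minimum, unless something else is named. The calculation gives a barrier of 19.1 kcal/mol above the reactant at its lowest located minimum, in electronic energy at B3LYP-D3(BJ)/def2-SVP in the gas phase. For the step it has a reaction energy that comes to -42.3 kcal/mol between the reactant and the product, each at its lowest located minimum, in electronic energy at B3LYP-D3(BJ)/def2-SVP in the gas phase.

B: Take the two levels that differ from this one in basis set alone. What does the first give, and how far does its barrier stand from the one we have?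

A: It yields a barrier of 19.2 kcal/mol above the reactant at its lowest located minimum, in electronic energy at B3LYP-D3(BJ)/6-31G(d)//B3LYP-D3(BJ)/def2-SVP in the gas phase. For the step, that level has a reaction energy that comes to -42.0 kcal/mol between the reactant and the product, each at its lowest located minimum, in electronic energy at B3LYP-D3(BJ)/6-31G(d)//B3LYP-D3(BJ)/def2-SVP in the gas phase. In electronic energy in the gas phase, the change from B3LYP-D3(BJ)/def2-SVP to B3LYP-D3(BJ)/6-31G(d)//B3LYP-D3(BJ)/def2-SVP moves the barrier, counted from the reactant at its lowest located minimum, by 0.1 kcal/mol: the two values count as about the same.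

B: And the second?

A: This one yields a barrier of 22.4 kcal/mol above the reactant at its lowest located minimum, in electronic energy at B3LYP-D3(BJ)/def2-TZVP//B3LYP-D3(BJ)/def2-SVP in the gas phase. For the step it shows a reaction energy that comes to -35.2 kcal/mol between the reactant and the product, each at its lowest located minimum, in electronic energy at B3LYP-D3(BJ)/def2-TZVP//B3LYP-D3(BJ)/def2-SVP in the gas phase. In electronic energy in the gas phase, the change from B3LYP-D3(BJ)/def2-SVP to B3LYP-D3(BJ)/def2-TZVP//B3LYP-D3(BJ)/def2-SVP raises the barrier, counted from the reactant at its lowest located minimum, by 3.3 kcal/mol.

B: What do the remaining three levels give, one functional after another?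

A: Next stands a barrier of 24.7 kcal/mol above the reactant at its lowest located minimum, in electronic energy at M06-2X/def2-TZVP//B3LYP-D3(BJ)/def2-SVP in the gas phase. The step has a reaction energy that comes to -41.5 kcal/mol between the reactant and the product, each at its lowest located minimum, in electronic energy at M06-2X/def2-TZVP//B3LYP-D3(BJ)/def2-SVP in the gas phase. In electronic energy in the gas phase, the change from B3LYP-D3(BJ)/def2-SVP to M06-2X/def2-TZVP//B3LYP-D3(BJ)/def2-SVP raises the barrier, counted from the reactant at its lowest located minimum, by 5.6 kcal/mol.

B: And the one after it?

A: Then comes a barrier of 20.1 kcal/mol above the reactant at its lowest located minimum, in electronic energy at PBE0-D3(BJ)/def2-TZVP//B3LYP-D3(BJ)/def2-SVP in the gas phase. For the step there is a reaction energy that comes to -46.9 kcal/mol between the reactant and the product, each at its lowest located minimum, in electronic energy at PBE0-D3(BJ)/def2-TZVP//B3LYP-D3(BJ)/def2-SVP in the gas phase.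

B: And the last level?

A: That one gives a barrier of 25.9 kcal/mol above the reactant at its lowest located minimum, in electronic energy at ωB97X-D/def2-TZVP//B3LYP-D3(BJ)/def2-SVP in the gas phase. For the step it gives a reaction energy that comes to -43.8 kcal/mol between the reactant and the product, each at its lowest located minimum, in electronic energy at ωB97X-D/def2-TZVP//B3LYP-D3(BJ)/def2-SVP in the gas phase. In electronic energy in the gas phase, the change from B3LYP-D3(BJ)/def2-SVP to ωB97X-D/def2-TZVP//B3LYP-D3(BJ)/def2-SVP raises the barrier, counted from the reactant at its lowest located minimum, by 6.8 kcal/mol.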